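Student: When this bicyclic compound loses dinitrogen, how high is the barrier, and what does the transition state look like?

Tutor: Let us begin with what the forecaster could see, and what not. The forecaster could see the structures, the bonds that change, the level and the medium, but it could see no number from the calculation. In labelled form the step runs `COC(=O)O[C@H]1C[C@H:4]2[CH:9]=[N:6][C@:3]1(C)[N:8]=[N:1]2>>COC(=O)O[C@H]1C[CH:4]=[CH:9][N:6]=[C:3]1C.[N:1]#[N:8]`.

The step drawn here, read from left to right, is a retro-Diels-Alder loss of dinitrogen from the bicyclic adduct of an azine and an alkene.

Now read the reactant atom by atom. C3 carries the methyl group and is bonded to N6, to N8 and to the ring carbon that holds the carbonate group. C4 carries one hydrogen and is bonded to N1, to C9 and to the ring methylene. N8 and N1 are doubly bonded to each other and form a bridge between C3 and C4. C9 is doubly bonded to N6. Two bonds break, C3-N8 and N1-C4. C3-N6 rises to a double bond, C4-C9 rises to a double bond, and C9-N6 drops to a single bond. N8 and N1 leave as dinitrogen. The organic product is a six-membered ring with one nitrogen in it.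

From there the forecaster began to reason. It expected an early transition state because the product would lie so far below the reactant. The forecaster thought that the triple bond of dinitrogen would account for much of that energy. It expected both carbon-nitrogen bonds to be stretched at the transition state and neither to be severed. The forecaster mistakenly reasoned that the lone pair on N6 would take up the electron deficiency at C3 as C3-N8 lengthened, though that lone pair lies in the plane of the imine, poorly aligned with the breaking bond. It reasoned that the methyl group on C3 would help as well. The forecaster thought that C4 would get less help from its new double bond to C9. It expected C3-N8 to be the longer of the two bonds at the transition state. The forecaster thought that the conjugation gained in the product would ease the climb to the transition state.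

Now to the calculation, beginning with the two bonds that break. The optimised reactant has a C3-N8 distance of 1.52 Å at the reactant end of the path and an N1-C4 distance of 1.51 Å.

Take C3-N8 at the saddle point, which shows a C3-N8 distance of 1.81 Å at the transition state. The forecast of 2.15 Å for C3-N8 was 0.34 Å too long.

Now take N1-C4, where the optimised saddle point has an N1-C4 distance of 1.83 Å. The forecast of 1.95 Å for N1-C4 was 0.12 Å too long, which counts as a hit.

Distances give one view of the saddle point, and for a second view bond orders are Wiberg bond orders in the IAO basis and charges are IAO charges, at B3LYP-D3(BJ)/def2-SVP. The two breaking bonds stand at a C3-N8 bond order of 0.57 at the transition state and an N1-C4 bond order of 0.58. Around the ring the calculation has a C3-N6 bond order of 1.25, a C4-C9 bond order of 1.24 and a C9-N6 bond order of 1.60. The bridge between the two nitrogens shows an N8-N1 bond order of 2.33.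

Along the path N1-C4 and C3-N8 change together, and along the path the bonds change in one stage. C3-N8 has made 37% of its change in bond order at the transition state, and N1-C4 has made 38% of its change in bond order. The two breaking bonds have made 38% of their change in bond order on average. On the position of the saddle point along the path, the blind forecast that the transition state would be early holds: the transition state is early.

That leaves the energies you asked about. Energies are given in electronic energy at ωB97M-V/def2-TZVP//B3LYP-D3(BJ)/def2-SVP in the gas phase, unless something else is named, and a barrier is counted from the reactant at its lowest located minimum. The balance of the whole step is a -34.2 kcal/mol reaction energy in electronic energy between the separate, relaxed molecules of the two sides at ωB97M-V/def2-TZVP//B3LYP-D3(BJ)/def2-SVP in the gas phase.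

For the climb itself, the calculation has a barrier in electronic energy above the reactant at its lowest located minimum at ωB97M-V/def2-TZVP//B3LYP-D3(BJ)/def2-SVP in the gas phase that comes to 10.2 kcal/mol. The blind forecast of 28.0 kcal/mol for the barrier in electronic energy above the reactant at its lowest located minimum at ωB97M-V/def2-TZVP//B3LYP-D3(BJ)/def2-SVP in the gas phase was 17.8 kcal/mol too high.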